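`O=[N+]([O-])c1ccc(/[CH:6]=[S+:3]/[O-:9])cc1.FC(F)(F)[C:8]#[CH:4]`

Five atoms make up the ring in which the bonds change: C6, S3 and O9 from the sulfine, C8 and C4 from the alkyne. The sulfine `O=[N+]([O-])c1ccc(/[CH:6]=[S+:3]/[O-:9])cc1` has C6 doubly bonded to S3, and S3 carries O9, drawn with a positive formal charge on sulfur and a negative one on oxygen. C6 bears one hydrogen and a phenyl ring, and that ring holds a nitro group para to the point of attachment. As drawn, this aryl group stands trans to O9 across the carbon-sulfur double bond. The alkyne `[CH:4]#[C:8]C(F)(F)F` is terminal: C4 bears the hydrogen, and C8 bears the trifluoromethyl group.

The reaction as a whole is drawn as `O=[N+]([O-])c1ccc(/[CH:6]=[S+:3]/[O-:9])cc1.FC(F)(F)[C:8]#[CH:4]>>O=[N+]([O-])c1ccc([C@@H:6]2[S:3][O:9][CH:4]=[C:8]2C(F)(F)F)cc1`. The carbon end of the sulfine, C6, meets the substituted alkyne carbon C8, and the new bond C6-C8 forms. At the opposite end of the three-atom unit, O9 meets the hydrogen-bearing carbon C4, and the new bond O9-C4 forms. In the same step, C6-S3 drops to a single bond and C8-C4 drops to a double bond.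

The product `O=[N+]([O-])c1ccc([C@@H:6]2[S:3][O:9][CH:4]=[C:8]2C(F)(F)F)cc1` contains a five-membered ring, read round as C6, S3, O9, C4 and C8. Sulfur and oxygen remain neighbours in it, and neither is drawn with a formal charge. Sulfur has only its two ring bonds. The aryl group and the hydrogen stay on C6, whose other two neighbours are now S3 and C8, so C6 is a stereocentre, drawn in one configuration. The trifluoromethyl group stays on C8, next to C6 in the ring. The alkyne's hydrogen stays on C4, which is now bonded to O9. The nitro group remains on the aryl ring, outside the five-membered ring.

As drawn, this reaction is a 1,3-dipolar cycloaddition of a sulfine (a thiocarbonyl oxide) to an alkyne; a card of that class is counted over 49 such reactions that we have computed ourselves, each with a path that joins its two ends; all of them are computed here along the path that bonds the substituted carbon of the alkyne to the carbon end of the dipole, and vary in the group trans to the oxygen on the thiocarbonyl S-oxide's hydrogen-bearing carbon and in the group on the triple bond; this reaction, of which the same holds, is not among them. At ωB97M-V/def2-TZVP//B3LYP-D3(BJ)/def2-SVP in the gas phase, all energies are electronic; a barrier counts from the separated molecules. On the card the middle eight tenths of the barriers run from 14.8 kcal/mol to 23.4 kcal/mol, around a median of 16.8 kcal/mol: that median is the estimate for this reaction. Tried on its own members, each left out in turn, the median of the others misses the calculated barrier by 2.6 kcal/mol on the mean; 53% of these estimates lie within two kcal/mol. Computed for this reaction itself, the barrier is 15.0 kcal/mol. This barrier lies inside the span in which eight of ten of the card's barriers lie. The estimate came out 1.8 kcal/mol too high, a miss smaller than the card's mean error of 2.6 kcal/mol. At the saddle point, C6-C8: between 2.29 Å and 2.43 Å in eight of ten of the card's reactions, 2.35 Å in their median, which is the estimate, 2.33 Å in the calculation, 0.02 Å apart; O9-C4: between 1.92 Å and 2.09 Å in eight of ten of the card's reactions, 2.02 Å in their median, which is the estimate, 2.03 Å in the calculation, 0.01 Å apart. C6-C8 is the longer of the two forming bonds in the card's estimate and in the calculation alike. The saddle point is early, judged by how far the bond changes have come.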